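`Oc1ccc(/[C:6]([CH:11]=[CH2:3])=[CH:10]/[CH:4]=[CH:7]\[CH3:8])cc1>>Oc1ccc([C:6](=[CH:11]/[CH3:3])/[CH:10]=[CH:4]\[CH:7]=[CH2:8])cc1`

`CC(C)(C)O/[C:6]([CH:11]=[CH2:3])=[CH:10]/[CH:4]=[CH:7]\[CH3:8]>>CC(C)(C)O[C:6](=[CH:11]/[CH3:3])/[CH:10]=[CH:4]\[CH:7]=[CH2:8]`

As drawn, from left to right, either reaction is a [1,7]-sigmatropic hydrogen shift.

The 4-hydroxyphenyl member and the tert-butoxy member share one carbon skeleton: an open chain of seven carbons, running C3, C11, C6, C10, C4, C7, C8, with double bonds drawn at C11-C3, C10-C6 and C7-C4. C3 is a methylene end and C8 a methyl end, and H8 is one of the hydrogens on C8. In each member, H8-C8 breaks and H8-C3 forms, which carries H8 from one end of the chain to the other. C11-C3, C10-C6 and C7-C4 each drop to a single bond, and C8-C7, C4-C10 and C6-C11 each rise to a double bond. The one group that is changed sits on C6. In the 4-hydroxyphenyl member it is a benzene ring joined to C6 through a ring carbon, with a hydroxyl group on the opposite ring carbon. In the tert-butoxy member it is an oxygen joined to C6 and to a carbon bearing three methyl groups. C6 is an atom whose two chain bonds exchange double and single character; along the chain it stands two bonds from C3 and four from C8. Each product is again a triene carrying its group on C6, now with a methyl end at C3 and a methylene end at C8.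

At 1.0 kcal/mol or less a gap counts as too close to call; the barriers are told in electronic energy, all of them at B3LYP-D3(BJ)/def2-SVP; no structure is optimised anew in the solvent model: the geometries are the gas-phase ones; both members' barriers are counted from the reactant at its lowest located minimum.

For the 4-hydroxyphenyl member the barrier in the gas phase is 21.8 kcal/mol, for the tert-butoxy member it is 22.9 kcal/mol; the 4-hydroxyphenyl member's is the lower by 1.1 kcal/mol.

The 4-hydroxyphenyl member's barrier stands at 22.2 kcal/mol and the tert-butoxy member's at 23.4 kcal/mol in a conductor-like polarizable continuum model of acetonitrile: the 4-hydroxyphenyl member has the lower one, by 1.2 kcal/mol.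

The change from the gas phase to the conductor-like model of acetonitrile moves the 4-hydroxyphenyl member's barrier by +0.4 kcal/mol and the tert-butoxy member's by +0.5 kcal/mol; with its sign, as the tert-butoxy member's barrier less the 4-hydroxyphenyl member's, the gap reads +1.1 kcal/mol and then +1.2 kcal/mol: a move of 0.1 kcal/mol.

For the 164 pairs counted in this class, which 66 reactions make up, a single barrier moves by a median of 0.5 kcal/mol, the gap of a pair by a median of 0.1 kcal/mol, signs left aside; eight of ten gaps keep within 0.5 kcal/mol; among the 102 pairs with a called gap in the gas phase the order is the same in the conductor-like model of acetonitrile for 95, the other way round for none and too close to call for 7; the count holds this pair too.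

Where a further pair of the class comes in, carry the gap over from the gas phase to the conductor-like model of acetonitrile unchanged and allow 0.5 kcal/mol, which covers eight cases of ten; a single barrier is another matter: its median move, 0.5 kcal/mol, is at least twice the gap's, 0.1 kcal/mol; how true the continuum model is lies outside these numbers.

With 0.1 kcal/mol, the move of this pair's gap lies within the 0.5 kcal/mol that eight of ten keep; the pair's order holds: the 4-hydroxyphenyl member has the lower barrier in the gas phase and in the conductor-like model of acetonitrile.

How often such an estimate holds was counted on some computed cases of the class; for further cases it may hold less often.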